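`CC(C)/[CH:3]=[S+:2]/[O-:9].C[Si](C)(C)[C:4]#[CH:5]>>CC(C)[C@H:3]1[S:2][O:9][CH:5]=[C:4]1[Si](C)(C)C`

`CC(C)/[CH:3]=[S+:2]/[O-:9].c1cc([C:4]#[CH:5])ccn1>>CC(C)[C@H:3]1[S:2][O:9][CH:5]=[C:4]1c1ccncc1`

One class holds both reactions shown: taken from left to right as drawn, either one is a 1,3-dipolar cycloaddition of a sulfine (a thiocarbonyl oxide) to an alkyne.

The trimethylsilyl member and the 4-pyridyl member share the same sulfine, `CC(C)/[CH:3]=[S+:2]/[O-:9]`, in which S2 is bonded to C3 and O9 and an isopropyl group stands on C3. Beside it, each left-hand side holds an alkyne whose triple bond joins C4 to C5, with a hydrogen on C5. Each left-hand side is thus two separate molecules. Each right-hand side is a single molecule containing a five-membered ring of C3, S2, O9, C5 and C4. The bond changes are the same for both members. The right-hand side has two new bonds, C3-C4 and O9-C5. C3-S2 drops to a single bond, and C4-C5, triple on the left-hand side, is a double bond in the ring. The formal charges on S2 and O9 are gone. Every pair of atoms bonded on the left-hand side remains bonded on the right-hand side. The one group that is changed stands on C4: a trimethylsilyl group, attached through silicon, in the trimethylsilyl member, and a 4-pyridyl group, attached through a ring carbon, in the 4-pyridyl member. On both sides of each reaction, this group sits directly on C4, an atom whose bonds change.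

Structures are not part of the comparison: reactants and products are those optimised at B3LYP-D3(BJ)/def2-SVP for both levels; both reaction energies are defined alike: the difference between the separate, relaxed molecules of the two sides, with the left-hand side subtracted; neither the kind of energy nor the medium changes: each number is an electronic reaction energy in the gas phase; lower means more negative or less positive, and a lower member is named only where the two differ by more than 1.0 kcal/mol. Taken at B3LYP-D3(BJ)/def2-SVP, the reaction energy is -62.8 kcal/mol in the trimethylsilyl member's case and -67.2 kcal/mol in the 4-pyridyl member's, so that the 4-pyridyl member lies 4.4 kcal/mol lower. At B3LYP-D3(BJ)/def2-TZVP the trimethylsilyl member shows a reaction energy of -42.8 kcal/mol, the 4-pyridyl member one of -47.2 kcal/mol, so that the 4-pyridyl member lies 4.4 kcal/mol lower. The 4-pyridyl member's reaction energy less the trimethylsilyl member's equals the energy of an exchange on paper, in which the 4-pyridyl member's reaction runs forwards and the trimethylsilyl member's backwards. The trimethylsilyl member's reaction energy shifts by +20.0 kcal/mol between B3LYP-D3(BJ)/def2-SVP and B3LYP-D3(BJ)/def2-TZVP; the 4-pyridyl member's shifts by +20.0 kcal/mol: the difference stays at -4.4 kcal/mol, the same to the tenth. From 461 reactions of this class 566 pairs were formed and counted: one reaction energy shifts by 18.9 kcal/mol and a pair's difference by 0.6 kcal/mol (median sizes); in eight pairs out of ten the difference changes by 1.3 kcal/mol at most; 435 pairs can be ranked at B3LYP-D3(BJ)/def2-SVP, and at B3LYP-D3(BJ)/def2-TZVP the ranking is unchanged in 389, reversed in none and lost, as too close, in 46; this pair is part of that count. For a pair of the class that was not counted, no correction is applied: the difference at B3LYP-D3(BJ)/def2-SVP is taken over at B3LYP-D3(BJ)/def2-TZVP, and eight times out of ten that misses by 1.3 kcal/mol or less; of the 435 ranked pairs the ranking survives in 389; one reaction energy alone shifts by 18.9 kcal/mol in the median, at least double the 0.6 kcal/mol of a difference; agreement between the two settings is counted; the accuracy of either level is a separate matter. In this pair the difference is the same to the tenth at both settings, within the rule's 1.3 kcal/mol; the 4-pyridyl member stays the lower member, at B3LYP-D3(BJ)/def2-SVP and at B3LYP-D3(BJ)/def2-TZVP.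

How often such an estimate holds was counted on some computed cases of the class; for further cases it may hold less often.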